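`Fc1ccccc1[C:4]#[N+:8][S-:6].C[CH:7]=[CH2:2]`

We start at the board with what sits on the reacting atoms. C4 carries an ortho-fluorophenyl ring and is triply bonded to N8, which bears a positive charge. S6 is bonded to N8 and bears a negative charge. In the other partner, C7 carries a methyl group and C2 is a bare methylene end. We write the step out as drawn: `Fc1ccccc1[C:4]#[N+:8][S-:6].C[CH:7]=[CH2:2]>>C[C@H:7]1[C:4](c2ccccc2F)=[N:8][S:6][CH2:2]1`.

The step drawn here, read from left to right, is a 1,3-dipolar cycloaddition of a nitrile sulfide to an alkene.

Two bonds form, C4-C7 and S6-C2. C7-C2 drops to a single bond, and C4-N8 drops to a double bond. The product holds a five-membered ring.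

How high should the climb be? The forecaster reasoned that this dipole was reactive and weakly bound and that the alkene had no strong electronic bias. It expected the dipole's filled orbital to donate into the alkene's empty one with only moderate overlap. It thought the aryl ring would have to rotate out of conjugation, at some cost, on the mistaken premise that C4 pyramidalizes; C4 in fact bends from linear to trigonal planar. The methyl group on C7 should add mild resistance at the forming C4-C7 bond. As for the energy of the whole step, the forecaster reasoned that turning pi bonding into two sigma bonds would release a great deal of energy. It thought the dipole itself high in energy.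

Now we fix our terms. The level is ωB97M-V/def2-TZVP//B3LYP-D3(BJ)/def2-SVP in the gas phase and the energies are given in electronic energy, unless something else is named; a barrier is counted from the separated molecules.

The calculation gives a barrier of 10.5 kcal/mol in electronic energy above the separated molecules at ωB97M-V/def2-TZVP//B3LYP-D3(BJ)/def2-SVP in the gas phase. The blind forecast of 14.0 kcal/mol for the barrier in electronic energy above the separated molecules at ωB97M-V/def2-TZVP//B3LYP-D3(BJ)/def2-SVP in the gas phase lies 3.5 kcal/mol over the calculated value.

From where do we count? The two partners can also sit as a complex, a minimum of its own, and from there we read a barrier of 16.0 kcal/mol in electronic energy above the complex of the two partners at ωB97M-V/def2-TZVP//B3LYP-D3(BJ)/def2-SVP in the gas phase. How far apart do the two zeros lie? Counted from the complex of the two partners the barrier in electronic energy at B3LYP-D3(BJ)/def2-SVP in the gas phase is 7.2 kcal/mol higher than counted from the separated molecules. Keep basis-set superposition in mind: with a double-zeta basis, partners that sit close use each other's basis functions, so the complex and the saddle point both come out a few kcal/mol too low relative to the separated molecules.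

Next we keep the geometries and change the method. Keeping the structures of the saddle point and of the minima on both sides as B3LYP-D3(BJ)/def2-SVP gave them, the barrier in electronic energy above the separated molecules in the gas phase is 6.6 kcal/mol at B3LYP-D3(BJ)/def2-SVP, 15.1 kcal/mol at B3LYP/6-31G(d), 8.7 kcal/mol at B3LYP-D3(BJ)/def2-TZVP and 10.5 kcal/mol at ωB97M-V/def2-TZVP. We write two of the shifts out in full. Going from B3LYP-D3(BJ)/def2-SVP to B3LYP/6-31G(d)//B3LYP-D3(BJ)/def2-SVP, in electronic energy in the gas phase, raises the barrier, counted from the separated molecules, by 8.5 kcal/mol. Going from B3LYP-D3(BJ)/def2-SVP to B3LYP-D3(BJ)/def2-TZVP//B3LYP-D3(BJ)/def2-SVP, in electronic energy in the gas phase, raises the barrier, counted from the separated molecules, by 2.1 kcal/mol.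

Where does the step lead? The path ends with a -44.0 kcal/mol reaction energy in electronic energy between the minima at the two ends of the path at ωB97M-V/def2-TZVP//B3LYP-D3(BJ)/def2-SVP in the gas phase. The geometry's own method gives a -33.8 kcal/mol reaction energy in electronic energy between the minima at the two ends of the path at B3LYP-D3(BJ)/def2-SVP in the gas phase. We also note a -52.3 kcal/mol reaction energy in electronic energy between the separate, relaxed molecules of the two sides at ωB97M-V/def2-TZVP//B3LYP-D3(BJ)/def2-SVP in the gas phase. The blind forecast of -46.0 kcal/mol for the reaction energy in electronic energy between the separate, relaxed molecules of the two sides at ωB97M-V/def2-TZVP//B3LYP-D3(BJ)/def2-SVP in the gas phase lies 6.3 kcal/mol over the calculated value.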